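Start with what sits on the reacting atoms in `[CH3:4][OH:1].C/[CH:5]=[N:6]/c1ccc(OC(F)(F)F)cc1>>[CH2:4]=[O:1].C[CH2:5][NH:6]c1ccc(OC(F)(F)F)cc1`. C4 is the methyl carbon of methanol and carries the hydroxyl oxygen O1, whose hydrogen is H1, while H4 is one of the three hydrogens on C4. C5 is the imine carbon, with a methyl group and one hydrogen on it. Across the double bond, N6 carries an aryl ring, and that ring has a trifluoromethoxy group para to N6. Comparing the two sides, the C4-H4 and O1-H1 bonds break and H4-C5 and H1-N6 form; C4-O1 rises to a double bond and C5-N6 drops to a single bond. The products are formaldehyde and a secondary aryl amine.

As drawn, from left to right, this step is an uncatalysed transfer of two hydrogens from an alcohol to an imine.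

The forecaster judged the step costly because O1-H1 and C4-H4 would have to stretch at once. It thought methanol a weak hydride donor and expected the move of H4 to be the hard part. It reasoned that the aryl group would make C5 a little more electrophilic and N6 a little less basic, and it expected these effects to roughly offset. For the energy of the whole step, the forecaster reasoned that oxidising methanol would cost a lot and that saturating C5-N6 would pay a lot back. It expected the two halves nearly to cancel and the products to end above the reactants.

Now for the calculation. The level is ωB97M-V/def2-TZVP//B3LYP-D3(BJ)/def2-SVP in the gas phase and the energies are given in electronic energy, unless something else is named; a barrier is counted from the separated molecules. The saddle point comes out with a barrier of 29.8 kcal/mol in electronic energy above the separated molecules at ωB97M-V/def2-TZVP//B3LYP-D3(BJ)/def2-SVP in the gas phase. The blind forecast of 38.0 kcal/mol for the barrier in electronic energy above the separated molecules at ωB97M-V/def2-TZVP//B3LYP-D3(BJ)/def2-SVP in the gas phase lies 8.2 kcal/mol over the calculated value.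

Next, the kind of energy. Adding zero-point energy leaves a barrier of 28.6 kcal/mol in electronic energy with zero-point energy above the separated molecules at ωB97M-V/def2-TZVP//B3LYP-D3(BJ)/def2-SVP in the gas phase. Enthalpy brings a barrier of 27.4 kcal/mol in enthalpy above the separated molecules at ωB97M-V/def2-TZVP//B3LYP-D3(BJ)/def2-SVP in the gas phase. Free energy brings a barrier of 40.9 kcal/mol in free energy (harmonic, 1 atm) above the separated molecules at ωB97M-V/def2-TZVP//B3LYP-D3(BJ)/def2-SVP in the gas phase.

Grimme's treatment of low modes gives each vibration an entropy between that of a harmonic oscillator and that of a free rotor, the softer the vibration the closer to the rotor, while zero-point energy and enthalpy stay harmonic. With that treatment the calculation has a barrier of 41.3 kcal/mol in free energy (low modes after Grimme, 1 atm) above the separated molecules at ωB97M-V/def2-TZVP//B3LYP-D3(BJ)/def2-SVP in the gas phase. A change of standard state gives a barrier of 39.0 kcal/mol in free energy (harmonic, 1 M) above the separated molecules at ωB97M-V/def2-TZVP//B3LYP-D3(BJ)/def2-SVP in the gas phase. The same change in the Grimme treatment gives a barrier of 39.4 kcal/mol in free energy (low modes after Grimme, 1 M) above the separated molecules at ωB97M-V/def2-TZVP//B3LYP-D3(BJ)/def2-SVP in the gas phase.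

All of these count from the separated molecules. The other starting point is the complex that the two partners form. Counted from there, the same saddle point stands at a barrier of 37.2 kcal/mol in electronic energy above the complex of the two partners at ωB97M-V/def2-TZVP//B3LYP-D3(BJ)/def2-SVP in the gas phase. The free-energy count from that complex comes to a barrier of 37.0 kcal/mol in free energy (harmonic, 1 atm) above the complex of the two partners at ωB97M-V/def2-TZVP//B3LYP-D3(BJ)/def2-SVP in the gas phase.

Now to where the step leads. The step shows a -1.7 kcal/mol reaction energy in electronic energy between the separate, relaxed molecules of the two sides at ωB97M-V/def2-TZVP//B3LYP-D3(BJ)/def2-SVP in the gas phase. The blind forecast of 4.0 kcal/mol for the reaction energy in electronic energy between the separate, relaxed molecules of the two sides at ωB97M-V/def2-TZVP//B3LYP-D3(BJ)/def2-SVP in the gas phase lies 5.7 kcal/mol over the calculated value. The path shows a -0.1 kcal/mol reaction energy in electronic energy between the minima at the two ends of the path at ωB97M-V/def2-TZVP//B3LYP-D3(BJ)/def2-SVP in the gas phase. The calculation also has a 0.1 kcal/mol reaction energy in electronic energy between the minima at the two ends of the path at B3LYP-D3(BJ)/def2-SVP in the gas phase.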